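`COC(=O)O[C:4]1=[C:8](C)[CH2:5][S:1](=O)(=O)[CH2:6]1`

Two methylene carbons, C5 and C6, flank the sulfonyl sulfur S1 in the five-membered ring of the reactant, and S1 carries two oxo oxygens: `COC(=O)O[C:4]1=[C:8](C)[CH2:5][S:1](=O)(=O)[CH2:6]1>>COC(=O)O[C:4]([C:8](C)=[CH2:5])=[CH2:6].O=[S:1]=O`. The step drawn here, read from left to right, is a cheletropic loss of sulfur dioxide from a 3-sulfolene to a diene. The remaining two ring positions, C4 and C8, are joined by the ring's double bond; C4 is bonded to C6, and C8 is bonded to C5. C4 bears the methyl carbonate group through an oxygen atom, and C8 bears a methyl group, leaving neither alkene carbon with a hydrogen. Each of C5 and C6 carries two hydrogens. Two bonds break in this step, C5-S1 and C6-S1, and the ring opens at both sides of the sulfur. S1 and its two oxygens make up sulfur dioxide, `O=S=O`. C5-C8 rises to a double bond, C4-C6 rises to a double bond, and C8-C4 drops to a single bond. The open-chain diene `[CH2:5]=[C:8](C)[C:4](=[CH2:6])OC(=O)OC` now ends in two methylene carbons, C5 on C8 and C6 on C4. In this class one molecule passes through the saddle point; its barriers here are measured from the reactant at its lowest located minimum, at B3LYP-D3(BJ)/def2-SVP, gas phase, on that level's own geometries and harmonic frequencies. The energy that vibrations keep at absolute zero, the zero-point energy, differs between starting point and saddle point: that difference is added to the electronic barrier. This step has an electronic barrier of 21.3 kcal/mol; with zero-point energy it stands at 19.0 kcal/mol: a correction of -2.3 kcal/mol. 488 steps counted for the class: a median correction of -2.0 kcal/mol, four in five between -2.2 kcal/mol and -1.7 kcal/mol; this step's correction lies under that range. To estimate a further step of this class, take 2.0 kcal/mol off its electronic barrier and expect to be within 0.3 kcal/mol, as for at least four in five counted steps. 21.3 kcal/mol less 2.0 kcal/mol leaves 19.3 kcal/mol; computed: 19.0 kcal/mol; the gap, 0.3 kcal/mol, lies inside the margin; the margin is the longer of that range's two sides from the median, so a step beyond the end nearer the median can still lie inside it. B3LYP-D3(BJ)/def2-SVP puts this step's electronic barrier too low: on the same geometries ωB97M-V/def2-TZVP gives 35.5 kcal/mol.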